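In `CC(=O)N(C)[C:7]1=[CH:5][CH:4]=[CH:6][C@H:9]1[SiH:1](C)C>>CC(=O)N(C)[C:7]1=[CH:9][C@H:6]([SiH:1](C)C)[CH:4]=[CH:5]1`, the group on the saturated ring carbon C9 is a dimethylsilyl group: silicon Si1 carries one hydrogen and two methyl groups, and its one bond to the ring runs to C9. C9 also carries one hydrogen, and its ring neighbours are C7 and C6. C7 bears no hydrogen; its substituent is an amide nitrogen, which in turn carries a methyl group and an acetyl group. C6, the other neighbour of C9, carries one hydrogen and no further group, and in the reactant it is doubly bonded to C4. The ring has five members, all carbon: C7, C5, C4, C6 and C9. Two double bonds are drawn in it, C5-C7 and C6-C4, and the single bond C4-C5 links them. The step drawn here, read from left to right, is a [1,5]-sigmatropic shift of a silyl group around a cyclopentadiene ring. Between the two structures, one bond to silicon forms and one breaks. Si1-C6 forms and Si1-C9 breaks, so silicon passes from C9 to its ring neighbour C6. The carbon framework of the ring answers with four changes of bond order. C9-C7 rises to a double bond, and C4-C5 rises to a double bond. C6-C4 drops to a single bond, and C5-C7 drops to a single bond. The product is again a five-membered carbon ring with two double bonds, now C9-C7 and C4-C5. Its saturated carbon is C6, which carries Si1 and one hydrogen, while C9 keeps its one hydrogen and becomes a doubly bonded ring carbon. The amide group stays on C7, and none of its own bonds changes; the hydrogen and the two methyl groups on Si1 also stay in place. In the reactant, silicon sits on a ring carbon bonded directly to C7; in the product, C9 stands between C6 and C7. Both structures are neutral, and each is drawn with one stereocentre, C9 in the reactant and C6 in the product. How far a bond has come means the share that it has made of its change in Wiberg bond order between the path's two ends; energies are electronic, at B3LYP-D3(BJ)/def2-SVP, in the gas phase, counted from the minimum at the reactant end of the path. The barrier comes to 15.7 kcal/mol, the reaction energy to +3.7 kcal/mol. The saddle point in numbers: Si1-C6 2.18 Å (bond order 0.39) and Si1-C9 2.17 Å (bond order 0.40). At the saddle point the two forming and breaking bonds have come 49% of their way on the mean; its class, 152 steps computed alike, has a median of 51%, with eight of ten from 49% to 54%: this step lies at the lower edge of that span, within a point of its end. Up to a reaction energy of +1.4 kcal/mol, their median, these steps make up the half with the lower reaction energies, with saddle points at a median of 50%; the other half at 52%: in this class the bonds have come less far at the saddle points of the steps with the lower reaction energies; this step is of the half with the higher reaction energies. Its class beside two others computed alike, in the order of their median reaction energies; each gives that median and the median of how far the bonds have come at the saddle points: a 1,3-dipolar cycloaddition of a nitrile sulfide to an alkyne, 205 steps: -75.4 kcal/mol, 18%; a transfer of two hydrogens from formic acid to a carbonyl group, drawn as one step, 66 steps: -17.7 kcal/mol, 42%; this step's class, 152 steps: +1.4 kcal/mol, 51%. Eight of ten or more of the steps of this step's class keep within 3 points of its median; allow for as much on a next step of the class; less far the lower that next step's reaction energy.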